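`C[Si](C)(C)C[N+:1]([BH-:3](C)C)=[CH2:5]>>C[Si](C)(C)C[N:1]([B:3](C)C)[CH3:5]`

`C[BH-:3](C)[N+:1](c1cccc(Cl)c1)=[CH2:5]>>C[B:3](C)[N:1](c1cccc(Cl)c1)[CH3:5]`

The two reactions shown share their class: either one, taken from left to right as drawn, is a hydride shift from boron to carbon in the Lewis adduct of a borane and an imine.

One group on N1 separates the two reactions: the (trimethylsilyl)methyl member carries a (trimethylsilyl)methyl group there, and the 3-chlorophenyl member a 3-chlorophenyl group. On the left-hand side of each reaction stands a single molecule in which N1 bears a formal positive charge and is double-bonded to the methylene carbon C5, while B3, with a formal negative charge, is bonded to N1, to H3 and to two methyl groups. On the right-hand side stands a single molecule with no formal charges: B3 has three neighbours, N1 and the two methyl groups, and C5 has become a methyl group on N1. In both reactions the H3-C5 bond forms, the B3-H3 bond breaks, and C5-N1 drops to a single bond. The varied group stands on N1 on both sides, an atom whose bond to C5 changes and which lies next to C5 and B3. In the (trimethylsilyl)methyl member a carbon links N1 to the silicon atom; in the 3-chlorophenyl member a ring carbon is bonded to N1, and the chlorine stands on the ring at the position meta to that carbon.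

Which member has the lower, that is the more negative, reaction energy is said only for differences above 1.0 kcal/mol; a reaction energy is, for both members, the difference between the reactant and the product, each at its lowest located minimum, left-hand side subtracted from right-hand side; structures are not part of the comparison: reactants and products are those optimised at B3LYP-D3(BJ)/def2-SVP for both levels; the four reaction energies are electronic energies, computed for the gas phase.

At B3LYP/def2-SVP the reaction energy of the (trimethylsilyl)methyl member is -32.4 kcal/mol and that of the 3-chlorophenyl member -38.7 kcal/mol: a difference of 6.3 kcal/mol, and the 3-chlorophenyl member lies lower.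

For the reaction energy at B3LYP-D3(BJ)/def2-SVP the calculation returns -31.8 kcal/mol for the (trimethylsilyl)methyl member and -37.9 kcal/mol for the 3-chlorophenyl member: a difference of 6.1 kcal/mol, and the 3-chlorophenyl member lies lower.

Run the 3-chlorophenyl member's reaction forwards and the (trimethylsilyl)methyl member's backwards, on paper: the energy of that exchange is the 3-chlorophenyl member's reaction energy less the (trimethylsilyl)methyl member's.

The shifts from B3LYP/def2-SVP to B3LYP-D3(BJ)/def2-SVP are +0.6 kcal/mol (the (trimethylsilyl)methyl member) and +0.8 kcal/mol (the 3-chlorophenyl member); with its sign, the difference is -6.3 kcal/mol before and -6.1 kcal/mol after the change, 0.2 kcal/mol apart.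

For 130 counted pairs from 95 reactions of the class, a pair's difference changes by a median of 0.2 kcal/mol, against 0.3 kcal/mol for a reaction energy alone, both as sizes; in eight pairs out of ten the change is 0.5 kcal/mol or less; a lower member can be named at B3LYP/def2-SVP in 83 pairs: at B3LYP-D3(BJ)/def2-SVP the same member is lower in 78, the other in none, and the call is too close in 5; this pair is one of the pairs counted for the class.

For one more pair from the class, estimate the difference at B3LYP-D3(BJ)/def2-SVP by the one at B3LYP/def2-SVP; eight times out of ten the two lie within 0.5 kcal/mol; the lower member stays the lower in 78 of 83 pairs that can be ranked; one reaction energy alone shifts by 0.3 kcal/mol in the median, more than the 0.2 kcal/mol of a difference but short of double; whether either level is right in itself, these counts do not say.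

Held against that rule, this pair's difference changes by 0.2 kcal/mol, within the rule's 0.5 kcal/mol; the 3-chlorophenyl member stays the lower member, at B3LYP/def2-SVP and at B3LYP-D3(BJ)/def2-SVP.

How often such an estimate holds was counted on some computed cases of the class; for further cases it may hold less often.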